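How far along its path does the saddle point of this step lie, and does the step go with the others of its class?

Let us begin at the reacting atoms and read what sits on them in the drawing: `CC(=O)c1ccc(-c2cc[c:1]([N:3]=[N+:9]=[N-:7])[n:4]c2)cc1>>CC(=O)c1ccc(-c2cc[c:1]3[n:3][n:9][n:7][n:4]3c2)cc1`. The step drawn here, read from left to right, is an azide-tetrazole ring closure.

On the left stands one molecule, and it carries every atom that reacts. C1 is a carbon of a pyridine ring, and N4 is the nitrogen of that same ring, bonded directly to C1. On C1 sits the azide group, an open chain of three nitrogens. N3 is the nitrogen attached to C1, N9 stands in the middle with a formal positive charge, and N7 is the free end with a formal negative charge. N4 carries no substituent at all. Its other neighbour in the ring is a carbon with a hydrogen on it, and the atom beyond that carbon is the ring carbon that holds a phenyl ring. That phenyl ring has an acetyl group at the position opposite its link to the pyridine. Both of these groups stand away from C1 and N4, and neither is attached to a reacting atom.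

Now for the change itself. Read along the connections and you find N4, C1, N3, N9 and N7 in one unbroken line, so joining the two ends of that line closes a ring. The free end of the chain, N7, becomes bonded to the ring nitrogen N4: the N4-N7 bond forms. One bond forms and no bond breaks. C1-N3 and N9-N7 are present as connections on both sides of the arrow.

The product is again a single molecule with the same atoms. It has a new five-membered ring of one carbon and four nitrogens, fused to the six-membered pyridine ring. The two rings share C1 and N4, and the product is drawn with no formal charges. The phenyl ring with its acetyl group stays on the same pyridine carbon. The path of this step runs from the open azide form to this closed form.

Energies are electronic, at B3LYP-D3(BJ)/def2-SVP in the gas phase, counted from the minimum at the reactant end of the path; how far a bond has come means the share made of its change in Wiberg bond order between the path's two ends. 20.8 kcal/mol up to the saddle point, +2.1 kcal/mol from end to end of the path. At the saddle point N4-N7 measures 1.97 Å (bond order 0.45). 37%: so far the forming bond has come at the saddle point; over 382 steps of the class, computed alike, the median is 36%, and the middle eight tenths run from 23% to 39%: this step lies inside that span. Of these steps the half with a reaction energy of +0.9 kcal/mol or under has its saddle points at a median of 25%, the other half at 38%: in this class the bonds have come less far at the saddle points of the steps with the lower reaction energies; this step is of the half with the higher reaction energies. Its class beside two others computed alike, in the order of their median reaction energies; each gives that median and the median of how far the bonds have come at the saddle points: 120 steps of the kind a 1,3-dipolar cycloaddition of an azomethine imine to an alkene: -37.5 kcal/mol, 31%; 195 steps of the kind a rearrangement of an isocyanide to a nitrile: -19.3 kcal/mol, 61%; this step's own class, 382 steps: +0.9 kcal/mol, 36%. A next step of this step's class has 13 points to allow for around the class's median: eight of ten or more of its steps keep within that; less far the lower that next step's reaction energy. This step's reaction energy is better taken from ωB97M-V/def2-TZVP, which on the same geometries gives -3.9 kcal/mol. In electronic energy the step is therefore downhill, not uphill. At ωB97M-V/def2-TZVP the median reaction energy for this step's class would be about -5 kcal/mol in place of +0.9 kcal/mol, so over half of the steps counted for it are downhill, not uphill.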